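Which number do I quote as the barrier of this step?

Let us read the step as drawn before touching any energy: `c1(F)ccc2cc(c[n:7]c2c1F)NC(c1snnc1C(C)C)=O.[CH3:9][Br:3]>>Fc1c(F)ccc2cc(c[n+:7](c12)[CH3:9])NC(=O)c1c(C(C)C)nns1.[Br-:3]`. N7 is a ring atom bonded to two ring carbons. One is a ring-fusion carbon, and next to that stands a carbon bearing fluorine. The other carries one hydrogen, and its neighbour holds the amide nitrogen. C9 carries three hydrogens and Br3. Between the two sides N7-C9 forms and C9-Br3 breaks; in the product N7 bears a formal positive charge and Br3 is a bromide anion. As drawn, the step is a displacement of halide from an alkyl halide by the ring nitrogen of a pyridine-type ring.

Three questions open up. How high is the saddle point? In which kind of energy do we state it? From where do we count it?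

To fix terms, the scale is gas-phase electronic energy, from the separated molecules, unless noted. Geometries and energies were taken from OrbMol v2 (a neural network potential). On those terms the saddle point carries a 33.9 kcal/mol barrier, in electronic energy, above the separate molecules. The path began from one initial conformer.

Now take the kind of energy. The treatment of low modes after Grimme gives each vibration an entropy between that of a harmonic oscillator and that of a free rotor, closer to the rotor the softer the vibration, while zero-point energy and enthalpy stay harmonic. The barrier counted from the separated molecules goes up by 12.7 kcal/mol as free energy (298 K and 1 atm, low modes after Grimme) is used instead of electronic energy. In free energy, the saddle point carries a 46.6 kcal/mol barrier, in free energy, above the isolated molecules.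

Then comes the zero. Two partners offer two places to count from: the separated molecules, or the minimum that the two form with each other. Returning to electronic energy, the saddle point carries a 36.4 kcal/mol barrier, in electronic energy, above the complex of both partners. The electronic barrier is 2.5 kcal/mol higher from the partners' complex than from the separated molecules. With that same zero, free energy gives a 39.3 kcal/mol barrier, in free energy, above the two partners' complex. The potential approximates ωB97M-V with def2-TZVPD.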